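In `C[N+:3](=[CH2:2])[N-:5]C(=O)C(F)(F)F.FC(F)(F)[C:8]#[CH:1]>>C[N:3]1[CH2:2][C:8](C(F)(F)F)=[CH:1][N:5]1C(=O)C(F)(F)F` you have to make two bonds, C2-C8 and N5-C1. In the drawing, C2-N3 drops to a single bond and C8-C1 drops to a double bond. What comes out? The product, `CN1CC(C(F)(F)F)=CN1C(=O)C(F)(F)F`, is a ring of five atoms.

Now the one change. The partner `[CH:1]#[C:8]C(F)(F)F` carries a trifluoromethyl group on C8, the partner `[CH:1]#[C:8]CC` carries an ethyl group in the same place, and `[CH2:2]=[N+:3](C)[N-:5]C(=O)C(F)(F)F` is the same in both reactions. Where does that group sit? Directly on a reacting atom, C8, one end of the new bond C2-C8. Its neighbour C1 is one end of the other new bond, N5-C1.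

You now have three questions. How high is the barrier in each member? How far has each new bond come at the transition state? What charge sits on C8 and on C1 there?

Take the barrier. Here the level is ωB97M-V/def2-TZVP//B3LYP-D3(BJ)/def2-SVP in the gas phase, energies are told in electronic energy and a barrier is measured from the separated molecules, save where something else is named. In the calculation, from the trifluoromethyl member to the ethyl member the barrier in electronic energy above the separated molecules at ωB97M-V/def2-TZVP//B3LYP-D3(BJ)/def2-SVP in the gas phase goes up by 5.8 kcal/mol, from 7.7 kcal/mol to 13.5 kcal/mol.

Now put the two transition states side by side, and keep in mind what the numbers mean: bond orders are Wiberg bond orders in the IAO basis and charges are IAO charges, at B3LYP-D3(BJ)/def2-SVP. Where on the path do they stand? The transition state is early in both members.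

Start with the bond that ends on the changed atom. How far has C2-C8 come? The share of its change in bond order that C2-C8 has made at the transition state of the ethyl member, 32%, is larger than that at the transition state of the trifluoromethyl member, 26%. And the other new bond, N5-C1? The two members are about the same in the share of its change in bond order that N5-C1 has made, the charge on C2 and the charge on N5, all at the transition state. Within the trifluoromethyl member, how do the two new bonds stand against each other? C2-C8 and N5-C1 are about equally far along at the transition state of the trifluoromethyl member.

Look at the end of the step: the reaction energy in electronic energy between the separate, relaxed molecules of the two sides at ωB97M-V/def2-TZVP//B3LYP-D3(BJ)/def2-SVP in the gas phase for the ethyl member, -57.9 kcal/mol, is higher than that for the trifluoromethyl member, -65.8 kcal/mol.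

That leaves the two carbons of the triple bond. What charge does the changed atom carry at the saddle point? The charge on C8 at the transition state of the ethyl member, -0.07 e, is more positive than that at the transition state of the trifluoromethyl member, -0.16 e. And its neighbour, C1? The charge on C1 at the transition state of the trifluoromethyl member, -0.10 e, is more positive than that at the transition state of the ethyl member, -0.17 e.

Does the charge on C1 at the transition state go with the barrier here?

In this pair the lower barrier in electronic energy above the separated molecules at ωB97M-V/def2-TZVP//B3LYP-D3(BJ)/def2-SVP in the gas phase goes with the less negative charge on C1 at the transition state.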